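`C[Si](C)(C)C[C:6](=O)[O:9]/[CH:3]=[CH:5]\[CH:2]=[N:8]\C`

N8-C6 forms and O9-C6 breaks in this step: `C[Si](C)(C)C[C:6](=O)[O:9]/[CH:3]=[CH:5]\[CH:2]=[N:8]\C>>C[Si](C)(C)C[C:6](=O)[N:8](C)/[CH:2]=[CH:5]\[CH:3]=[O:9]`.

The step drawn here, read from left to right, is a 1,5-shift of an acyl group from oxygen to nitrogen.

The left-hand molecule is an enol ester: O9 is the single-bonded ester oxygen, tied to the acyl carbon C6 on one side and to the alkene carbon C3 on the other. The chain runs on from C3 through C5 and C2 to N8, an imine nitrogen that is double-bonded to C2 and carries a methyl group. C6 bears its carbonyl oxygen and a methylene group, and that methylene group carries the trimethylsilyl group. The right-hand molecule is an isomer of the left-hand one, and neither bears a formal charge. It is a tertiary amide with an aldehyde at the far end of the chain: N8 now holds the acyl carbon C6, and O9 is the aldehyde oxygen on C3. Along the chain, N8-C2 drops to a single bond, C2-C5 rises to a double bond, C5-C3 drops to a single bond and C3-O9 rises to a double bond. As drawn, O9 and C2 stand cis across the alkene of the ester, and N8 and C3 stand cis across the alkene of the amide.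

The two reaction energies told here are taken between the reactant and the product, each at its lowest located minimum, as the product side's energy less the reactant side's; a single level serves throughout, B3LYP-D3(BJ)/def2-SVP in the gas phase, for geometries and harmonic frequencies too; the class is one in which one molecule becomes another. This step's reaction energy: -6.1 kcal/mol in electronic energy, -5.0 kcal/mol with zero-point energy; the correction is +1.1 kcal/mol. Every vibration keeps some energy even at absolute zero, its zero-point energy; the number of molecules stays the same, so no free motion is traded for vibration: the correction comes from vibrations that have grown stiffer or softer. Over 14,077 computed steps of every class in which one molecule becomes another (up to 26 non-hydrogen atoms), the median correction is 0.0 kcal/mol, four in five from -0.9 kcal/mol to +1.8 kcal/mol; without a class to go by, the estimate is the electronic reaction energy itself, give or take 1.8 kcal/mol. +0.8 kcal/mol is the median correction of 156 counted steps of this one class; four in five of them lie from +0.3 kcal/mol to +1.3 kcal/mol; this step's own correction lies inside that range. With the class known, add 0.8 kcal/mol to a further step's electronic reaction energy to get the one with zero-point energy, with a margin of 0.5 kcal/mol, as far as that range reaches from the median; neither margin says how accurate a reaction energy is at this level: each measures the spread of the correction. Worked on this step, the rule by the count of molecules keeps -6.1 kcal/mol; computed: -5.0 kcal/mol; 1.1 kcal/mol apart, inside the count's margin of 1.8 kcal/mol. Worked with the class's median, -6.1 kcal/mol plus 0.8 kcal/mol comes to -5.3 kcal/mol, 0.3 kcal/mol from the computed -5.0 kcal/mol, inside the class's margin of 0.5 kcal/mol; the nearer estimate is the class's.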